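Which bonds have to be made and broken in `CCC[C:4]#[N+:2][S-:1].c1coc([CH:7]=[CH2:8])n1>>CCC[C:4]1=[N:2][S:1][CH2:8][C@H:7]1c1ncco1`? Read the labels off both sides. Two bonds form, C4-C7 and S1-C8. No bond breaks outright. C4-N2 is triple on the left and double on the right, and C7-C8 drops to a single bond. The bookkeeping is short: two new single bonds, paid for by one bond order at C4-N2 and one at C7-C8.

What does each partner bring? On one side you have a nitrile sulfide, `CCC[C:4]#[N+:2][S-:1]`: a three-atom chain with C4 at one end, S1 at the other and N2 in the middle. C4 carries the propyl group, N2 is drawn with a formal plus charge, and S1 is drawn with a formal minus charge. The other partner is `[CH2:8]=[CH:7]c1ncco1`: a vinyl group on the carbon of an oxazole ring that lies between the ring oxygen and the ring nitrogen. C7 is the vinyl carbon that bears the ring, and C8 is the methylene end.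

Which end meets which? C4 joins C7, the carbon with the oxazole ring, and S1 joins C8, the methylene end. Now walk around the product, `CCC[C:4]1=[N:2][S:1][CH2:8][C@H:7]1c1ncco1`: from S1 to N2, on to C4, to C7, to C8 and back to S1. That is a five-membered ring, so the two ends of the chain have closed onto the two carbons of the alkene. The formal charges are gone from the drawing: N2 is double-bonded to C4, and S1 has two single bonds, one to N2 and one to C8. C4 keeps its propyl group. C7 keeps the oxazole ring and now has four different neighbours, and the product is drawn with one configuration there.

All of this belongs to one reaction step, so a single saddle point stands between the partners and the product. How high is that saddle point?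

No structure was relaxed in a solvent: each number there rests on single points at the gas-phase geometries and is set against the gas phase; energies are electronic, at B3LYP-D3(BJ)/def2-SVP, the barrier counted from the complex of the two partners; 0.5 kcal/mol or less counts as about the same. For this step the calculation gives a barrier of 9.8 kcal/mol in the gas phase. For acetonitrile, the conductor-like model raises the barrier by 1.8 kcal/mol; SMD raises it by 1.8 kcal/mol. For toluene, the conductor-like model raises the barrier by 0.9 kcal/mol; SMD raises it by 1.3 kcal/mol. Acetonitrile leaves the barrier 0.9 kcal/mol above where toluene leaves it, both in the conductor-like model. The charges are IAO charges. The labelled atoms as drawn are S1, N2 and C4 of the nitrile sulfide and C7 and C8 of the vinyl group, and the bonds that change at them are C4-C7 and S1-C8, which form, and C4-N2 and C7-C8, which lose bond order. Signs aside, the labelled atoms bear about as much charge at the transition state as at the reactant end of the path. In every 100 steps computed alike whose labelled atoms bear about as much charge, signs aside, at the transition state, acetonitrile in the conductor-like model lowers the barrier in 51, raises it in 16 and leaves it about the same in 33: this step belongs to the 16 with the higher barrier; in SMD acetonitrile raises this step's barrier.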